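In `C1[CH:3]=[CH:1][CH:7]=[CH:2]1.C1CC1[C:9](C1CC1)=[S:6]>>C1CC1[C:9]1(C2CC2)[C@H:3]2C[C@H:2]([CH:7]=[CH:1]2)[S:6]1` two bonds have to be made, C3-C9 and C2-S6, and no bond is drawn as broken outright. What gives way instead are the double bonds of both partners. C3-C1 drops to a single bond, C7-C2 drops to a single bond, and C9-S6 drops to a single bond, while C1-C7 rises to a double bond.

Which atoms meet? In the five-membered ring of `[CH:1]1=[CH:3]C[CH:2]=[CH:7]1`, C3 and C2 stand at the two outer ends of the chain of double bonds, and the methylene group joins them on the other side of the ring. In `[S:6]=[C:9](C1CC1)C1CC1`, C9 carries two cyclopropyl groups and S6 is its only other partner. C9 keeps both groups, and S6 ends up bonded to C2 and C9.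

The step drawn here, read from left to right, is a hetero-Diels-Alder reaction of a diene with a thiocarbonyl compound.

How high is the saddle point on the way to this product, and what does "the barrier" mean for it? One saddle point can be quoted as several numbers, all of them correct, and each needs its kind of energy, its zero, its level and its medium named. In what comes, unless the sentence names something else, read every energy as electronic energy at ωB97M-V/def2-TZVP on geometries from B3LYP-D3(BJ)/def2-SVP in the gas phase and every barrier as measured from the separated molecules. The saddle point of this step carries a barrier of 12.5 kcal/mol in electronic energy above the separated molecules at ωB97M-V/def2-TZVP//B3LYP-D3(BJ)/def2-SVP in the gas phase.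

What becomes of that number when the geometries stay as they are and only the method for the energy changes? Side by side, the barrier in electronic energy above the separated molecules in the gas phase, always with the saddle point and the minima on both sides as optimised at B3LYP-D3(BJ)/def2-SVP, comes to 7.6 kcal/mol at B3LYP-D3(BJ)/def2-SVP, 11.8 kcal/mol at B3LYP-D3(BJ)/def2-TZVP, 10.7 kcal/mol at M06-2X/6-311+G(d,p), 15.4 kcal/mol at ωB97X-D/def2-TZVP and 12.5 kcal/mol at ωB97M-V/def2-TZVP.

How far does each value stand from the one at the level that produced the geometries? For one pair, from B3LYP-D3(BJ)/def2-SVP to B3LYP-D3(BJ)/def2-TZVP//B3LYP-D3(BJ)/def2-SVP the barrier, counted from the separated molecules, rises by 4.2 kcal/mol; both barriers are in electronic energy in the gas phase. For the next pair, from B3LYP-D3(BJ)/def2-SVP to M06-2X/6-311+G(d,p)//B3LYP-D3(BJ)/def2-SVP the barrier, counted from the separated molecules, rises by 3.1 kcal/mol; both barriers are in electronic energy in the gas phase. For the third pair, from B3LYP-D3(BJ)/def2-SVP to ωB97X-D/def2-TZVP//B3LYP-D3(BJ)/def2-SVP the barrier, counted from the separated molecules, rises by 7.8 kcal/mol; both barriers are in electronic energy in the gas phase.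

Does a continuum around the molecules move the number as well? Four such treatments stand beside the gas-phase value. In one of them, going from the gas phase to a conductor-like polarizable continuum model of acetonitrile at B3LYP-D3(BJ)/def2-SVP, in electronic energy, raises the barrier, counted from the separated molecules, by 1.2 kcal/mol. In a second, going from the gas phase to the SMD (solvation model based on density) continuum model of acetonitrile at B3LYP-D3(BJ)/def2-SVP, in electronic energy, raises the barrier, counted from the separated molecules, by 2.7 kcal/mol. In a third, going from the gas phase to a conductor-like polarizable continuum model of toluene at B3LYP-D3(BJ)/def2-SVP, in electronic energy, moves the barrier, counted from the separated molecules, by 0.7 kcal/mol: the two values count as about the same. In a fourth, going from the gas phase to the SMD (solvation model based on density) continuum model of toluene at B3LYP-D3(BJ)/def2-SVP, in electronic energy, raises the barrier, counted from the separated molecules, by 2.6 kcal/mol.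

C3-C9 and C2-S6 both stand in the product `C1=C[C@H]2C[C@@H]1C(C1CC1)(C1CC1)S2`. One question remains: where does the step lead in energy?

The path shows a -11.7 kcal/mol reaction energy in electronic energy between the minima at the two ends of the path at B3LYP-D3(BJ)/def2-SVP in the gas phase.

The step ends with a -17.0 kcal/mol reaction energy in electronic energy between the minima at the two ends of the path at ωB97M-V/def2-TZVP//B3LYP-D3(BJ)/def2-SVP in the gas phase.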